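A: On the drawing, `CO[C:3]1=[C:8](C)[C@H:5]2[CH:11]=[C:1](C)[C@@H:10]1[C:9](=O)[O:4]2>>CO[c:3]1[cH:10][c:1](C)[cH:11][cH:5][c:8]1C.O=[C:9]=[O:4]`, the reacting atoms sit at the two ring junctions. C10 carries a hydrogen and the carbonyl carbon C9; its other neighbours are C3, which bears the methoxy group, and C1, which bears a methyl group. C5 carries a hydrogen and the ring oxygen O4; its other neighbours are C8, with a methyl group, and C11, with a hydrogen.

B: What lies between those atoms?

A: Two ring double bonds and a bridge. C3-C8 has the methoxy group at one end and a methyl group at the other; C1-C11 has a methyl group on C1 and a hydrogen on C11. C9 and O4 make up the bridge, with the carbonyl oxygen on C9.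

B: Which bonds must go?

A: C10-C9 and C5-O4 break. The bridge leaves as carbon dioxide, and a benzene ring with the methoxy group and two methyl groups stays behind. As drawn, from left to right, this step is a retro-Diels-Alder loss of carbon dioxide from the bicyclic adduct of a 2-pyrone and an alkyne.

B: Where was the geometry found, and what stands on it?

A: The saddle point and the minima on both sides were optimised at B3LYP-D3(BJ)/def2-SVP; every other level here is a single point on those geometries. The level is B3LYP-D3(BJ)/def2-SVP in the gas phase and the energies are given in electronic energy, unless something else is named; a barrier is counted from the reactant at its lowest located minimum.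

B: What is open, then? How high is this saddle point above the reactant, level by level, and what does each change of level do to the number?

A: Start with the two levels that keep the functional of the geometry and change the basis set. From B3LYP-D3(BJ)/def2-SVP to B3LYP-D3(BJ)/6-31G(d)//B3LYP-D3(BJ)/def2-SVP the barrier, counted from the reactant at its lowest located minimum, moves by 0.7 kcal/mol, which counts as about the same; both barriers are in electronic energy in the gas phase. From B3LYP-D3(BJ)/def2-SVP to B3LYP-D3(BJ)/def2-TZVP//B3LYP-D3(BJ)/def2-SVP the barrier, counted from the reactant at its lowest located minimum, falls by 1.5 kcal/mol; both barriers are in electronic energy in the gas phase.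

B: And with another functional?

A: The next level changes functional and basis set at once. From B3LYP-D3(BJ)/def2-SVP to M06-2X/6-31G(d)//B3LYP-D3(BJ)/def2-SVP the barrier, counted from the reactant at its lowest located minimum, rises by 5.8 kcal/mol; both barriers are in electronic energy in the gas phase.

B: Which levels remain?

A: A third functional, with two basis sets. From B3LYP-D3(BJ)/def2-SVP to ωB97X-D/6-311+G(d,p)//B3LYP-D3(BJ)/def2-SVP the barrier, counted from the reactant at its lowest located minimum, rises by 2.8 kcal/mol; both barriers are in electronic energy in the gas phase. From B3LYP-D3(BJ)/def2-SVP to ωB97X-D/def2-TZVP//B3LYP-D3(BJ)/def2-SVP the barrier, counted from the reactant at its lowest located minimum, rises by 3.3 kcal/mol; both barriers are in electronic energy in the gas phase.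

B: And the barriers themselves?

A: Keeping the structures of the saddle point and of the minima on both sides as B3LYP-D3(BJ)/def2-SVP gave them, the barrier in electronic energy above the reactant at its lowest located minimum in the gas phase is 10.6 kcal/mol at B3LYP-D3(BJ)/def2-SVP, 9.9 kcal/mol at B3LYP-D3(BJ)/6-31G(d), 9.1 kcal/mol at B3LYP-D3(BJ)/def2-TZVP, 16.4 kcal/mol at M06-2X/6-31G(d), 13.4 kcal/mol at ωB97X-D/6-311+G(d,p) and 13.9 kcal/mol at ωB97X-D/def2-TZVP.

B: How far apart in energy are the two sides at each level?

A: The calculation gives a -47.0 kcal/mol reaction energy at B3LYP-D3(BJ)/def2-SVP in the gas phase, in electronic energy, between the separate, relaxed molecules of the two sides. Beside it stand a -45.7 kcal/mol reaction energy at B3LYP-D3(BJ)/6-31G(d)//B3LYP-D3(BJ)/def2-SVP in the gas phase, in electronic energy, between the separate, relaxed molecules of the two sides and a -52.1 kcal/mol reaction energy at B3LYP-D3(BJ)/def2-TZVP//B3LYP-D3(BJ)/def2-SVP in the gas phase, in electronic energy, between the separate, relaxed molecules of the two sides. The next single point comes to a -41.7 kcal/mol reaction energy at M06-2X/6-31G(d)//B3LYP-D3(BJ)/def2-SVP in the gas phase, in electronic energy, between the separate, relaxed molecules of the two sides. The remaining two come to a -46.7 kcal/mol reaction energy at ωB97X-D/6-311+G(d,p)//B3LYP-D3(BJ)/def2-SVP in the gas phase, in electronic energy, between the separate, relaxed molecules of the two sides and a -48.2 kcal/mol reaction energy at ωB97X-D/def2-TZVP//B3LYP-D3(BJ)/def2-SVP in the gas phase, in electronic energy, between the separate, relaxed molecules of the two sides.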